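`Clc1ccc([C@@H:3]2[CH:4]=[CH:9][CH2:1]2)cc1`

The one bond to be broken is C3-C1, in the reaction `Clc1ccc([C@@H:3]2[CH:4]=[CH:9][CH2:1]2)cc1>>Clc1ccc(/[CH:3]=[CH:4]\[CH:9]=[CH2:1])cc1`. No new bond has to be made between atoms that are apart. The step drawn here, read from left to right, is an electrocyclic ring opening of a cyclobutene.

What is the reactant? It is a four-membered carbon ring with one double bond, drawn between C4 and C9. The other two ring atoms are C3 and C1, joined to each other by the single bond C3-C1.

What sits on the ring atoms? C1 is a methylene carbon with two hydrogens. C4 and C9 bear one hydrogen each. C3 bears one hydrogen and a chlorophenyl group, a benzene ring with its chlorine para to C3, and C3 is the one stereocentre of the molecule, drawn with a definite configuration. No atom of the chlorophenyl group carries a label, and no bond of that group changes. No bond to hydrogen changes either: each ring atom keeps the hydrogens it has.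

Which bond is lost? C3-C1 breaks. It is the one bond that goes entirely, and the ring opens there. C3 and C1 become the two ends of a chain, still linked through C4 and C9.

What takes the place of the ring? C3-C4 rises to a double bond, C9-C1 rises to a double bond, and C4-C9 drops to a single bond. The product is the open-chain diene `[CH2:1]=[CH:9]/[CH:4]=[CH:3]\c1ccc(Cl)cc1`. C3 now bears the chlorophenyl group on a double bond, and its stereocentre is gone. C1 is now a methylene end. The double bond C3-C4 is drawn with the chlorophenyl group and C9 on the same side.

Counted from the reactant at its lowest located minimum; in this class one molecule passes through the saddle point; all at B3LYP-D3(BJ)/def2-SVP in the gas phase, the geometries and harmonic frequencies too. Zero-point energy is what a molecule's vibrations keep at absolute zero; a barrier takes in its change from starting point to saddle point.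

A correction of -1.9 kcal/mol leads from 35.5 kcal/mol in electronic energy to 33.6 kcal/mol with zero-point energy.

208 reactions of the class are counted: their median correction is -1.8 kcal/mol, and four of five run from -2.1 kcal/mol to -1.6 kcal/mol.

What to try on a further reaction of the class: take off 1.8 kcal/mol, allow a margin of 0.3 kcal/mol; at least four cases in five stayed inside that.

35.5 kcal/mol less 1.8 kcal/mol leaves 33.7 kcal/mol; computed: 33.6 kcal/mol; the gap, 0.1 kcal/mol, lies inside the margin.

How often such an estimate holds was counted on some computed cases of the class; for further cases it may hold less often.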